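`C1C[O:7][CH2:13][CH2:4]O1>>C(C[O+:7]=[CH-:13])O[CH3:4]` is the first reaction and `CO[c:3]1[cH:1][n:5][cH:12][nH:2]1>>[H]/[N:2]=[C:3](\OC)[C@H:1]1[N:5]=[CH:12]1` is the second. Neither arrow earns any trust until the atoms on both sides of it have been counted, and the count needs nothing beyond the drawings.

Begin with the first reaction and ask what goes in. It is dioxane, `C1COCCO1`, a saturated six-membered ring of four carbons and two oxygens, and the two oxygens are parted by two carbons on either path round the ring. There is nothing else in the molecule: no double bond, no side group, no charge. Labelled, the same ring is `C1C[O:7][CH2:13][CH2:4]O1`. O7 is one ring oxygen and is bonded to C13. C13 is bonded in turn to C4, and H13 is one of the two hydrogens on C13. C4 has two hydrogens of its own and is bonded on its other side to the ring oxygen that bears no label.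

Now the changes, checked one at a time. Two bonds break: C13-H13 and C13-C4. One bond forms: C4-H13. H13 passes from C13 to C4, and C13 parts from C4 in the same step. Breaking C13-C4 opens the ring. O7-C13 rises to a double bond. The product as drawn is `C(C[O+:7]=[CH-:13])O[CH3:4]`, with a positive charge on O7 and a negative charge on C13. C4 now carries three hydrogens. It is the methyl carbon of a methoxy group, whose oxygen is the unlabelled ring oxygen of the start. Two methylene carbons link that oxygen to O7, and C13, with one hydrogen left, stands at the other end of the chain. What is there at the end that was absent at the start is an open chain with a methyl group at one end and a carbon bearing one hydrogen at the other. Count the hydrogens to be sure nothing has gone astray: eight bonds to hydrogen on the left of the arrow, eight on the right, every one of them to carbon. At the transition state three of the four named atoms form a ring, and a bond that changes lies outside it.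

All barriers here stand at ωB97M-V/def2-TZVP on geometries from B3LYP-D3(BJ)/def2-SVP in the gas phase; each barrier is counted from the minimum at the reactant end of the path. A frequency calculation at B3LYP-D3(BJ)/def2-SVP gives the zero-point and thermal terms; the temperature is 298.15 K. The first reaction's barrier in kcal/mol: electronic energy 92.9; with zero-point energy 87.9; enthalpy 88.2; free energy (harmonic, 1 atm) 87.1; free energy (low modes after Grimme, 1 M) 87.1.

The second reaction deserves the same audit. Its reactant, `COc1cnc[nH]1`, is an imidazole: an unsaturated five-membered ring of three carbons and two nitrogens, with a methoxy group on one ring carbon. Labelled, it is `CO[c:3]1[cH:1][n:5][cH:12][nH:2]1`. Walk round the ring: C3 bears the methoxy group and is bonded to C1; C1 bears a hydrogen and is bonded to N5; N5 bears no hydrogen and is bonded to C12; C12 bears a hydrogen and is bonded to N2; N2 bears a hydrogen and is bonded back to C3.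

One bond forms, C1-C12, and one bond breaks, C12-N2. C1 and C12 are both neighbours of N5, and C1-C12 closes a new ring with N5 in it. Breaking C12-N2 takes N2 out of the old ring. C3-N2 rises to a double bond, and C3-C1 drops to a single bond. The product as drawn is `[H]/[N:2]=[C:3](\OC)[C@H:1]1[N:5]=[CH:12]1`. It holds a three-membered ring of two carbons and one nitrogen, with a carbon-nitrogen double bond in that ring. N5-C12 is that double bond, and C1-N5 is drawn single. On C1 hangs what was once part of the old ring: C3, still bearing its methoxy group, now doubly bonded to N2, which keeps its hydrogen. The audit of hydrogens comes out even again: six bonds to hydrogen on each side of the arrow, three in the methyl of the methoxy group and one each on C1, C12 and N2. Every one of those hydrogens stays on the atom it started on.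

From electronic energy to free energy, the second reaction's barrier in kcal/mol reads 96.2 (electronic energy), 92.5 (zero-point energy added), 92.7 (enthalpy), 92.2 (free energy, harmonic, 1 atm), 92.2 (free energy, low modes after Grimme, 1 M).

Now the dioxane and the imidazole side by side: in the first reaction a hydrogen is among the atoms whose bonds form or break, in the second reaction none is; both start from one molecule and end as one; the two are paired because their electronic barriers lie within 5.0 kcal/mol, their heavy atoms within three, they share no molecule and are not of one class.

Read the two drawings once more, atom by atom. The dioxane is a saturated ring of carbon and oxygen, and the imidazole an unsaturated ring of carbon and nitrogen with a methoxy group outside it. In the dioxane two bonds break and one forms; in the imidazole one bond breaks and one forms. Each reaction breaks one bond of its starting ring. The dioxane ends as a chain with no ring at all, and the imidazole ends with a three-membered ring and an open side group. The dioxane's product is drawn with two formal charges, and the imidazole's with none.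

Moving the standard state from 1 atm to 1 M leaves both free-energy barriers as they are: in each reaction one species goes in and one saddle point comes out. The low modes' treatment after Grimme moves the first reaction's barrier by 0.0 and the second's by 0.0 kcal/mol in the last step, apart from the standard state.

In electronic energy the second reaction's barrier is the higher by 3.3 kcal/mol, in free energy (low modes after Grimme, 1 M) by 5.1 kcal/mol: the gap has grown by 1.8 kcal/mol. Zero-point energy changes the first reaction's barrier less the second's by -1.3, the step to enthalpy by +0.1, the step to free energy by -0.6 and the last step by 0.0 kcal/mol: -1.8 kcal/mol in all, from -3.3 kcal/mol in electronic energy to -5.1 kcal/mol in free energy (low modes after Grimme, 1 M); a plus raises the first reaction's barrier against the second's. The largest of the four parts is that of zero-point energy; in 74 of every 100 pairs of this kind (a hydrogen at the changing bonds in one reaction alone; both from one molecule to one) drawn as this one is, computed alike, in which one step leads at all, the same step leads. Zero-point energy shifts the first reaction's barrier by -5.0 and the second reaction's by -3.7 kcal/mol; 1.3 kcal/mol lies between the two steps, and the lower one is the first reaction's.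

C13-H13, the bond that breaks in the dioxane, sits on the ring carbon bonded to O7 and C4. Above 2,500 cm-1 the first reaction has eight modes in the reactant and seven at the saddle point, the second six and six; in both the first count equals the number of bonds to hydrogen atoms; the first reaction has one such mode fewer at its saddle point and one bond to hydrogen that breaks, C13-H13; the second reaction has none fewer and none that breaks.

Each hydrogen in the two drawings has one bond, to carbon or to nitrogen; parted into the stretches of those bonds and everything else, the modes above 2,500 cm-1 move the first reaction's barrier by -4.1 and the second's by -0.5 kcal/mol: the first reaction's part is the lower by 3.6 kcal/mol; all other modes together move the first's by -0.9 and the second's by -3.2 kcal/mol.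

One hydrogen of the dioxane changes its carbon, and every hydrogen of the imidazole stays on its atom: in this pair, as in 79 of 100 of its kind, the lower zero-point step is that of the reaction with a hydrogen among the atoms whose bonds form or break; here every pair of the kind is counted, whichever step leads, and only the two zero-point steps are compared.

In the first reaction one stretch of a bond to hydrogen, a mode above 2,500 cm-1, is there in the reactant and not at the saddle point: that of the bond that breaks; its zero-point energy comes off the barrier; the modes above 2,500 cm-1 put 3.6 kcal/mol between the two zero-point steps, and all other modes together take back 2.3 kcal/mol of it.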